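`N#C[c:4]1[cH:1][cH:6]o[cH:5]1.COC(=O)[CH:9]=[CH2:2]`

Let us put the bonds on the board. C6-C9 forms and C5-C2 forms, joining the furan `N#C[c:4]1[cH:1][cH:6]o[cH:5]1` to the acrylate `COC(=O)[CH:9]=[CH2:2]`. Inside the furan, C6-C1 drops to a single bond, C4-C5 drops to a single bond, and C1-C4 rises to a double bond. In the acrylate, C9-C2 drops to a single bond. The cyano group stays on C4 and the ester group stays on C9, and what we end with is the oxygen-bridged bicycle `COC(=O)[C@@H]1C[C@H]2O[C@@H]1C=C2C#N`. At the transition state the reacting atoms form a ring of six atoms, endo, with the acrylate s-cis.

There is one saddle point here. How high is it? In which kind of energy do we quote that height, and from where do we count it?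

We fix a convention at the outset: barriers are counted from the separated molecules; unless something else is named they are given in electronic energy, in the gas phase, at ωB97M-V/def2-TZVP//B3LYP-D3(BJ)/def2-SVP. Within it the calculation gives an 18.5 kcal/mol barrier in electronic energy above the separated molecules at ωB97M-V/def2-TZVP//B3LYP-D3(BJ)/def2-SVP in the gas phase.

Now we walk through the kinds of energy, keeping the same zero. With vibrations in their ground state we get a 19.9 kcal/mol barrier in electronic energy with zero-point energy above the separated molecules at ωB97M-V/def2-TZVP//B3LYP-D3(BJ)/def2-SVP in the gas phase. The thermal step comes next, and going from electronic energy to enthalpy at B3LYP-D3(BJ)/def2-SVP in the gas phase moves the barrier, counted from the separated molecules, by 0.7 kcal/mol, which counts as about the same. What does free energy do to the count? Here we find a 32.9 kcal/mol barrier in free energy (harmonic, 1 atm) above the separated molecules at ωB97M-V/def2-TZVP//B3LYP-D3(BJ)/def2-SVP in the gas phase.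

That figure treats every vibration as harmonic. In the treatment of low modes after Grimme, the entropy of each vibration lies between that of a harmonic oscillator and that of a free rotor, moving toward the rotor as the vibration gets softer, while zero-point energy and enthalpy stay harmonic. With it the computed value is a 33.6 kcal/mol barrier in free energy (low modes after Grimme, 1 atm) above the separated molecules at ωB97M-V/def2-TZVP//B3LYP-D3(BJ)/def2-SVP in the gas phase. Changing the standard state as well leaves us with a 31.7 kcal/mol barrier in free energy (low modes after Grimme, 1 M) above the separated molecules at ωB97M-V/def2-TZVP//B3LYP-D3(BJ)/def2-SVP in the gas phase.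

The other question is the zero. What does the count look like from another starting point? Back in the bare kind of energy, the same saddle point then shows a 22.8 kcal/mol barrier in electronic energy above the complex of the two partners at ωB97M-V/def2-TZVP//B3LYP-D3(BJ)/def2-SVP in the gas phase. From that same zero, the last kind we wrote up comes out as a 25.3 kcal/mol barrier in free energy (low modes after Grimme, 1 M) above the complex of the two partners at ωB97M-V/def2-TZVP//B3LYP-D3(BJ)/def2-SVP in the gas phase. How far apart do the two zeros lie at the level of the geometries? There, counted from the complex of the two partners the barrier in electronic energy at B3LYP-D3(BJ)/def2-SVP in the gas phase is 6.0 kcal/mol higher than counted from the separated molecules. Keep basis-set superposition in mind: with a double-zeta basis, partners that sit close use each other's basis functions, so the complex and the saddle point both come out a few kcal/mol too low relative to the separated molecules.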